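Groups on the reacting atoms first, read off the drawing: `CS(=O)(=O)[C:6]([CH:8]=[CH2:9])=[CH2:2].FC[CH:7]=[O:3]>>CS(=O)(=O)[C:6]1=[CH:8][CH2:9][O:3][C@@H:7](CF)[CH2:2]1`. The four carbons C2, C6, C8 and C9 make up the chain of the first molecule. The methylsulfonyl group sits on C6, an inner carbon of that chain, and C6 is bonded directly to the methylene end C2. The other methylene end, C9, has C8 between it and C6, and C8 carries one hydrogen. In the second molecule, the aldehyde carbon C7 bears a fluoromethyl group and one hydrogen, and O3 carries nothing but its bond to C7.

Two new bonds are needed to reach the product: C2-C7 forms and C9-O3 forms. C6-C8 rises to a double bond, while C2-C6, C8-C9 and C7-O3 each drop to a single bond. The product is a six-membered ring of C2, C6, C8, C9, O3 and C7, with the methylsulfonyl group still on C6 and the fluoromethyl group still on C7.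

As drawn, from left to right, this step is a hetero-Diels-Alder reaction of a diene with a heterodienophile.

At the saddle point the reacting atoms form a ring of six atoms, and its shape is endo. The saddle point and the minima on both sides were optimised at B3LYP-D3(BJ)/def2-SVP, and every other level here is a single point on those geometries. What does going to each of the other levels do to the barrier? How high is the barrier at each level? And what does the reaction energy come to at each one?

Convention for these notes: unless something else is named, an energy here is an electronic energy at B3LYP-D3(BJ)/def2-SVP in the gas phase and a barrier is counted from the separated molecules.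

Three shifts to write down, one for each other level. Set against B3LYP-D3(BJ)/def2-SVP, M06-2X/def2-TZVP//B3LYP-D3(BJ)/def2-SVP raises the barrier, counted from the separated molecules, by 7.1 kcal/mol; both barriers are in electronic energy in the gas phase. Next, on the same geometries, set against B3LYP-D3(BJ)/def2-SVP, ωB97X-D/def2-SVP//B3LYP-D3(BJ)/def2-SVP raises the barrier, counted from the separated molecules, by 4.6 kcal/mol; both barriers are in electronic energy in the gas phase. Finally, still on those geometries, set against B3LYP-D3(BJ)/def2-SVP, ωB97X-D/def2-TZVP//B3LYP-D3(BJ)/def2-SVP raises the barrier, counted from the separated molecules, by 9.0 kcal/mol; both barriers are in electronic energy in the gas phase.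

Now the barriers themselves, with the geometry's own level at the head and the others in the same order. With the saddle point and the minima on both sides kept as optimised at B3LYP-D3(BJ)/def2-SVP, the barrier in electronic energy above the separated molecules in the gas phase comes to 16.1 kcal/mol at B3LYP-D3(BJ)/def2-SVP, 23.2 kcal/mol at M06-2X/def2-TZVP, 20.7 kcal/mol at ωB97X-D/def2-SVP and 25.1 kcal/mol at ωB97X-D/def2-TZVP.

Now the whole step, from the separate molecules to the ring. The geometry's own level has a reaction energy that comes to -33.0 kcal/mol between the separate, relaxed molecules of the two sides, in electronic energy at B3LYP-D3(BJ)/def2-SVP in the gas phase. Next in the notes comes a reaction energy that comes to -34.0 kcal/mol between the separate, relaxed molecules of the two sides, in electronic energy at M06-2X/def2-TZVP//B3LYP-D3(BJ)/def2-SVP in the gas phase. Then there is a reaction energy that comes to -38.6 kcal/mol between the separate, relaxed molecules of the two sides, in electronic energy at ωB97X-D/def2-SVP//B3LYP-D3(BJ)/def2-SVP in the gas phase. The list closes with a reaction energy that comes to -32.4 kcal/mol between the separate, relaxed molecules of the two sides, in electronic energy at ωB97X-D/def2-TZVP//B3LYP-D3(BJ)/def2-SVP in the gas phase.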